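`[O-:9][NH+:5]=[CH2:12]` and `O=[C:11](O)[CH3:6]`: those are the starting structures of the first reaction. `CC(C)(NN)[C:2](C)=[O:4]` and `[H][H]`: those are the starting structures of the second reaction. The first reaction ends at `O=[C:11](O)[O:9][NH:5][CH2:12][CH3:6]`, the second reaction at `CC(C)(NN)[CH:2](C)[OH:4]`.

Taking the first reaction now. One starting structure is a nitrone. C12 is its methylene end, double-bonded to N5. N5 carries one hydrogen and the formal plus charge, and O9 is bonded to N5 and carries the formal minus charge. The other starting structure is acetic acid: C11 is the carboxyl carbon, with its carbonyl oxygen and its hydroxyl group, and C6 is the methyl carbon attached to it.

Reading across to the product, C6 no longer sits on C11: C6-C11 breaks. C6 is now on C12, so C12-C6 forms. O9 is now on C11, so C11-O9 forms. C12-N5 drops to a single bond. That makes two bonds that form and one that breaks. At the transition state the reacting atoms form a ring of five atoms. Walking round it: C12 to N5, N5 to O9, O9 to C11, C11 to C6, C6 to C12.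

What is there at the end that was not there at the start? An ethyl group on N5, built from C12 and C6, and a chain running N5, O9, C11. C11 now carries three oxygens and no carbon at all. The formal charges are gone. The bonds to hydrogen sit on C12, N5, C6 and the hydroxyl oxygen of the acid, and all of them come through as drawn.

Over to the second reaction. One starting structure is a ketone, with C2 as its carbonyl carbon and O4 as its carbonyl oxygen. C2 carries one methyl group and one carbon that itself bears two further methyl groups and a hydrazine group. The other starting structure is dihydrogen: Ha and Hb are its atoms, and Ha-Hb is the one bond it has.

In the product Ha-Hb breaks, C2-Hb forms and O4-Ha forms, and C2-O4 drops to a single bond. Again that makes two bonds that form and one that breaks. At the transition state the reacting atoms form a ring of four atoms: C2 to O4, O4 to Ha, Ha to Hb, Hb to C2. The ketone has become a secondary alcohol: O4 is now a hydroxyl oxygen, and C2 holds Hb, O4, the methyl group and the substituted carbon, all by single bonds. The hydrazine group and the three methyl groups come through as drawn. Formal charges appear on neither side of the drawing.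

Side by side, the drawings share one outline. In each reaction a single bond breaks, its two ends land on the two ends of a separate unit, and a double bond in that unit drops to a single bond. In the first reaction the broken bond joins two carbons, and the receiving unit is a chain of three atoms, carbon, nitrogen and oxygen, with formal charges on it. In the second reaction the broken bond joins two hydrogens, and the receiving unit is a carbonyl group of two atoms, uncharged. The carbon skeleton is rebuilt in the first reaction, where a methyl group changes its carbon, and it stays as drawn in the second reaction. Both products carry a hydroxyl group: in the first reaction it comes from the acid, in the second reaction it is new.

With both lists of changing bonds in view, in the second reaction a hydrogen is among the atoms whose bonds form or break, in the first reaction none is; both start from two molecules and end as one; the two are paired because their electronic barriers lie within 5.0 kcal/mol, their heavy atoms within three, they share no molecule and are not of one class.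

Back to the drawings: the hydroxyl group of the acid and the hydrazine group of the ketone stand outside the changing bonds, yet both belong to the computed structures.

Each barrier is counted from the separated molecules; all stand at ωB97M-V/def2-TZVP on geometries from B3LYP-D3(BJ)/def2-SVP in the gas phase. Zero-point and thermal terms come from a frequency calculation at B3LYP-D3(BJ)/def2-SVP, at 298.15 K.

From electronic energy to free energy, the first reaction's barrier in kcal/mol reads 63.8 (electronic energy), 64.2 (zero-point energy added), 63.3 (enthalpy), 77.0 (free energy, harmonic, 1 atm), 74.9 (free energy, low modes after Grimme, 1 M).

From electronic energy to free energy, the second reaction's barrier in kcal/mol reads 68.8 (electronic energy), 71.7 (zero-point energy added), 69.7 (enthalpy), 79.2 (free energy, harmonic, 1 atm), 77.1 (free energy, low modes after Grimme, 1 M).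

Moving the standard state from 1 atm to 1 M lowers both free-energy barriers by 1.9 kcal/mol at 298.15 K (RT ln 24.46): in each reaction two molecules become one saddle point. Apart from the standard state, the last step moves the first reaction's barrier by -0.2 and the second's by -0.2 kcal/mol: the low modes' treatment after Grimme.

The second reaction's barrier is the higher in both: by 5.0 kcal/mol in electronic energy and by 2.2 kcal/mol in free energy (low modes after Grimme, 1 M), a gap narrower by 2.8 kcal/mol. Zero-point energy changes the first reaction's barrier less the second's by -2.5, the step to enthalpy by +1.1, the step to free energy by +4.2 and the last step by 0.0 kcal/mol; a plus raises the first reaction's barrier against the second's. No other step moves the gap as far as the step to free energy does; that step leads in 42 of every 100 pairs of this kind (a hydrogen at the changing bonds in one reaction alone; both from two molecules to one) chosen as this one is, computed alike, in which one step leads at all; the step to free energy and zero-point energy pull against each other. Going from enthalpy to free energy (harmonic, 1 atm) moves the first reaction's barrier by +13.7 and the second reaction's by +9.5 kcal/mol: the first reaction's step is the higher by 4.2 kcal/mol. The first reaction's step from enthalpy to free energy (harmonic, 1 atm), +13.7 kcal/mol, by its parts: +10.6 from translation, +5.3 from rotation, -2.2 kcal/mol from vibrations. The second reaction: translation +8.4, rotation +0.9, vibrations +0.2 kcal/mol: together the step of +9.5 kcal/mol from enthalpy to free energy (harmonic, 1 atm). The gap between the two steps comes from the motion of whole molecules (translation and rotation), 6.6 kcal/mol; 2.4 kcal/mol of it is taken back by the vibrations; the larger of the two differences comes from the motion of whole molecules in 82 of 100 pairs of this kind in which this step leads. In 67 of 100 pairs of this kind the zero-point step is the lower where a hydrogen is among the atoms whose bonds form or break; in this pair it is the other way round; here every pair of the kind is counted, whichever step leads, and only the two zero-point steps are compared.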